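`C[C:8]#[N+:5][O-:3].O=C1CCC[CH:9]=[C:4]1Cl`

The ring in which the bonds change has five atoms: C8, N5, O3, C9 and C4. Three of them come from one molecule and two from the other. The three-atom stretch is acetonitrile oxide, `C[C:8]#[N+:5][O-:3]`. C8 carries a methyl group and is triply bonded to N5, which has the formal positive charge; O3 is bonded to N5 and has the formal negative charge. The two-atom stretch is the ring double bond of a chlorinated cyclohexenone, `O=C1CCC[CH:9]=[C:4]1Cl`. C4 carries the chlorine and is bonded to the carbonyl carbon. C9 carries one hydrogen and is bonded to a methylene group. Three methylene groups lead round from C9 to the carbonyl carbon. This carbon ring has six members.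

Now the changes at these atoms. C8-C4 forms, joining the methyl-bearing carbon to the chlorine-bearing carbon, and O3-C9 forms, joining the oxygen to the carbon with the hydrogen; both are made in the same step. C4-C9 drops to a single bond, and C8-N5 goes from triple to double as drawn. The formal charges on N5 and O3 are gone from the drawn product.

That product is `C[C:8]1=[N:5][O:3][C@H:9]2CCCC(=O)[C@@:4]12Cl`. It has two rings, one five-membered and one six-membered, sharing one bond. The new ring is an isoxazoline, and the shared bond is C4-C9. The methyl group stays on C8, which is now double-bonded to N5. The chlorine stays on C4, whose four neighbours are the chlorine, the carbonyl carbon, C8 and C9. C9 keeps its hydrogen and is bonded to O3, C4 and a methylene group. The ketone carbonyl stays intact, still bonded to C4.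

This reaction's class has a card, which rests on 51 reactions of our own computing; each is, as drawn, a 1,3-dipolar cycloaddition of a nitrile oxide to an alkene, and has a path that joins its two ends; all of them pair a nitrile oxide with a cyclic enone, and vary in the group on the nitrile oxide's carbon and in the group on the double-bond carbon beside the carbonyl carbon of the cyclohexenone. At ωB97M-V/def2-TZVP//B3LYP-D3(BJ)/def2-SVP in the gas phase, all energies are electronic; a barrier counts from the separated molecules. Eight of ten barriers of the card lie between 8.6 kcal/mol and 14.5 kcal/mol; the median is 12.2 kcal/mol. With each member left out in turn, the median of the others misses its barrier by 2.0 kcal/mol on the mean and comes within two kcal/mol for 57% of them. This reaction's own estimate, made without it, is 12.2 kcal/mol. The barrier from the calculation itself is 9.4 kcal/mol. Among the card's barriers this one lies inside the span that holds eight of ten. The estimate came out 2.8 kcal/mol too high, a miss larger than the card's mean error of 2.0 kcal/mol. At the saddle point, for C8-C4 eight of ten of the card's reactions have 2.12 Å to 2.28 Å, the card estimates 2.21 Å, and the calculation gives 2.22 Å; for O3-C9 eight of ten of the card's reactions have 2.20 Å to 2.56 Å, the card estimates 2.33 Å, and the calculation gives 2.11 Å. By how far its bonds have changed, this is an early transition state.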